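Two bonds have to be made and two broken in `COC[NH2+:5][BH3-:9].C[C:2](COC(F)(F)F)=[O:6]>>COC[NH:5][BH2:9].C[C@H:2](COC(F)(F)F)[OH:6]`: H5-O6 and H9-C2 form, H5-N5 and B9-H9 break. As drawn, from left to right, this step is a transfer of two hydrogens from an amine borane to a carbonyl group.

Read the left side atom by atom. In `COC[NH2+:5][BH3-:9]` N5 is bonded to B9, to H5, to one further hydrogen and to the methylene carbon of a methoxymethyl group. B9 holds H9 and two further hydrogens. As drawn, N5 carries the positive formal charge and B9 the negative one. In `C[C:2](COC(F)(F)F)=[O:6]` C2 is doubly bonded to O6 and also carries a methyl group and a methylene group, and that methylene group leads through an ether oxygen to the trifluoromethyl group.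

Now the right side. H9 ends on C2 and H5 ends on O6, so C2-O6 drops to a single bond. In `C[C@@H:2]([OH:6])COC(F)(F)F` C2 holds O6, the former H9, the methyl group and the methylene group, four different neighbours, so C2 is a stereocentre as drawn. In `[BH2:9][NH:5]COC` N5 and B9 both stand without a formal charge. Both hydrogens leave neighbouring atoms, and both arrive at neighbouring atoms.

Following the two hydrogens needs energies and bond orders. The setting, unless another is named: electronic energy, B3LYP-D3(BJ)/def2-SVP, the gas phase, with a barrier measured from the complex of the two partners. Bond orders are Wiberg bond orders in the IAO basis. The atoms to watch along the path are H9 and H5. In the calculation, the point at 3% of the stretch of the path in which the bonds change has an electronic energy at B3LYP-D3(BJ)/def2-SVP in the gas phase of 5.2 kcal/mol above the complex of the two partners, with 1.73 Å for H5-O6 (bond order 0.08), 2.04 Å for H9-C2 (0.06), 1.03 Å for H5-N5 (0.81), 1.23 Å for B9-H9 (0.90).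

How high is the barrier that H9 and H5 have to pass? The climb comes out as a barrier of 11.0 kcal/mol in electronic energy above the complex of the two partners at B3LYP-D3(BJ)/def2-SVP in the gas phase. Beside it stands a barrier of 15.4 kcal/mol in electronic energy above the complex of the two partners at ωB97M-V/def2-TZVP//B3LYP-D3(BJ)/def2-SVP in the gas phase.

Where does the transition state lie? 38% of the stretch of the path in which the bonds change lies before the transition state.

Is that transition state early or late? Early or late is judged here by the bond orders: on average the four forming and breaking bonds have come 38% of their way at the transition state (early under 40%, late over 60%), which makes it early; the place on the way, in per cent of the stretch, is a second measure.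

Along the path the bonds change in one stage. Do H5-O6 and H5-N5 change together or one after the other? Along the path H5-O6 and H5-N5 change together.

And how do B9-H9 and H9-C2 stand at the transition state? At the transition state, B9-H9 and H9-C2 are about equally far along.

Once more the atoms to look at are H9 and H5, and on the computed path the point at 98% of the stretch of the path in which the bonds change has an electronic energy at B3LYP-D3(BJ)/def2-SVP in the gas phase of 9.7 kcal/mol below the complex of the two partners, with 0.97 Å for H5-O6 (bond order 0.80), 1.11 Å for H9-C2 (0.87), 1.96 Å for H5-N5 (0.07), 1.93 Å for B9-H9 (0.06). The path goes on beyond the point at 98% of that stretch: the energy there is still 6.0 kcal/mol above the minimum at the product end of the path. The calculation gives a reaction energy of -15.7 kcal/mol in electronic energy between the minima at the two ends of the path at B3LYP-D3(BJ)/def2-SVP in the gas phase.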